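`COC[N:8]=[N+:2]=[N-:1].CC/[CH:3]=[CH:4]/C>>CC[C@H:3]1[N:1]=[N:2][N:8](COC)[C@@H:4]1C`

`C[N:8]=[N+:2]=[N-:1].CC/[CH:3]=[CH:4]/C>>CC[C@H:3]1[N:1]=[N:2][N:8](C)[C@@H:4]1C`

The two reactions shown share their class: either one, taken from left to right as drawn, is a 1,3-dipolar cycloaddition of an azide to an alkene.

The single change between the two structures is the group on N8: a methoxymethyl group in the methoxymethyl member, a methyl group in the methyl member. On the left-hand side of each reaction stand two separate molecules: an azide, its nitrogen chain running N8, N2, N1 with a formal positive charge on N2 and a formal negative charge on N1, and the same alkene, with a double bond C4-C3, a methyl group on C4 and an ethyl group on C3. On the right-hand side of each stands one neutral molecule with a ring of five atoms: N1, N2, N8, C4 and C3. In both members the right-hand side has two bonds that the left-hand side lacks, N8-C4 and N1-C3. C4-C3 drops to a single bond and N8-N2 drops to a single bond; as drawn, no bond breaks, and the formal charges are gone. The changed group stands on N8, an atom whose bonds change, on each side of the reaction. In the methyl member that group is a single carbon on N8. In the methoxymethyl member a methylene carbon stands on N8, and the oxygen and its methyl group lie further off, two and three bonds away from N8.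

Both reaction energies are defined alike: the difference between the separate, relaxed molecules of the two sides, with the left-hand side subtracted; the reaction energies compared are electronic ones, for the gas phase; lower means further towards the negative; at 1.0 kcal/mol or less apart, two reaction energies are too close to call; reactants and products keep the structures optimised at B3LYP-D3(BJ)/def2-SVP, at whichever level their energy is computed. For the reaction energy at B3LYP-D3(BJ)/def2-SVP the calculation returns -32.1 kcal/mol for the methoxymethyl member and -30.4 kcal/mol for the methyl member; the two differ by 1.7 kcal/mol, with the methoxymethyl member the lower. Taken at B3LYP-D3(BJ)/def2-TZVP, the reaction energy is -24.7 kcal/mol in the methoxymethyl member's case and -23.7 kcal/mol in the methyl member's; neither is named as the lower, since 1.0 kcal/mol is too close to call. The difference, the methyl member's reaction energy less the methoxymethyl member's, is itself a reaction energy: that of a formal exchange, the methyl member's reaction run forwards and the methoxymethyl member's run backwards. The shifts from B3LYP-D3(BJ)/def2-SVP to B3LYP-D3(BJ)/def2-TZVP are +7.4 kcal/mol (the methoxymethyl member) and +6.7 kcal/mol (the methyl member); that takes the difference from +1.7 kcal/mol to +1.0 kcal/mol: a change of 0.7 kcal/mol. For this class the count runs over 837 pairs, which draw on 758 reactions: a pair's difference changes by a median of 0.5 kcal/mol, against 6.8 kcal/mol for a reaction energy alone, both as sizes; in eight pairs out of ten the change is 1.0 kcal/mol or less; ranking is possible at B3LYP-D3(BJ)/def2-SVP for 574 pairs: at B3LYP-D3(BJ)/def2-TZVP the ranking comes out the same in 490, opposite in 1, too close to call in 83; the pairs counted for the class include this pair. If a pair is a new one of this class, carry the difference at B3LYP-D3(BJ)/def2-SVP over unchanged; eight times out of ten the difference at B3LYP-D3(BJ)/def2-TZVP lies within 1.0 kcal/mol of that; the ranking is kept in 490 of 574 ranked pairs; single reaction energies are shifted at least twice as much, 6.8 kcal/mol against 0.5 kcal/mol in the median; agreement between the two settings is counted; the accuracy of either level is a separate matter. This pair's own difference changes by 0.7 kcal/mol between the two settings, within the rule's 1.0 kcal/mol; and a ranking is possible at B3LYP-D3(BJ)/def2-SVP (the methoxymethyl member lower) but not at B3LYP-D3(BJ)/def2-TZVP.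

How often such an estimate holds was counted on some computed cases of the class; for further cases it may hold less often.

For steps of this kind the more reliable ωB97M-V/def2-TZVP puts the reaction energy about 10 kcal/mol lower than B3LYP-D3(BJ)/def2-TZVP does.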